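In `[CH2:9]=[CH:4][O:3][CH2:2]/[CH:5]=[CH:7]\COC` an ether oxygen, O3, joins a vinyl group, C4 and C9, to an allyl unit made of C2, C5 and C7. C7 carries a methoxymethyl group, and the C5-C7 double bond is drawn cis. C9 is an unsubstituted methylene end, C2 a methylene group bound to O3. On the way to `[CH2:2]=[CH:5][C@@H:7]([CH2:9][CH:4]=[O:3])COC` the C9-C7 bond forms and the O3-C2 bond breaks. C4-O3 rises to a double bond, which gives the aldehyde, and C2-C5 rises to a double bond, which gives the terminal vinyl group. C9-C4 drops to a single bond, and C5-C7 drops to a single bond. The reacting atoms form a ring of six atoms at the transition state, and its shape is a boat.

From the structures alone, the forecaster reasoned that trading an enol ether for an aldehyde should release much energy. It thought that the branched skeleton of the product would add slightly to this release. For the climb, the forecaster argued that a boat should cost more than a chair of the unsubstituted parent. The forecaster judged that the cis methoxymethyl group would trouble a boat less than a chair. The remote ether oxygen was expected to act only weakly on the reacting carbon.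

A convention comes before any energy: energies are given in electronic energy at ωB97M-V/def2-TZVP//B3LYP-D3(BJ)/def2-SVP in the gas phase, unless something else is named, and a barrier is counted from the reactant at its lowest located minimum. For this saddle point the calculation finds a barrier in electronic energy above the reactant at its lowest located minimum at ωB97M-V/def2-TZVP//B3LYP-D3(BJ)/def2-SVP in the gas phase that comes to 38.6 kcal/mol. On the height of the climb, the blind forecast of 34.0 kcal/mol for the barrier in electronic energy above the reactant at its lowest located minimum at ωB97M-V/def2-TZVP//B3LYP-D3(BJ)/def2-SVP in the gas phase lies 4.6 kcal/mol under the calculated value. The two sides of the step are separated by a reaction energy in electronic energy between the separate, relaxed molecules of the two sides at ωB97M-V/def2-TZVP//B3LYP-D3(BJ)/def2-SVP in the gas phase that comes to -18.6 kcal/mol. The blind forecast of -18.0 kcal/mol for the reaction energy in electronic energy between the separate, relaxed molecules of the two sides at ωB97M-V/def2-TZVP//B3LYP-D3(BJ)/def2-SVP in the gas phase lies 0.6 kcal/mol over the calculated value and counts as a hit.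

The same saddle point can be quoted in other kinds of energy. Zero-point energy is the vibrational energy that a molecule keeps even in its lowest vibrational state. As the opening correction, going from electronic energy to electronic energy with zero-point energy at B3LYP-D3(BJ)/def2-SVP in the gas phase lowers the barrier, counted from the reactant at its lowest located minimum, by 1.4 kcal/mol. With the thermal terms included, going from electronic energy to enthalpy at B3LYP-D3(BJ)/def2-SVP in the gas phase lowers the barrier, counted from the reactant at its lowest located minimum, by 1.7 kcal/mol. For the free energy, going from electronic energy to free energy (harmonic, 1 atm) at B3LYP-D3(BJ)/def2-SVP in the gas phase moves the barrier, counted from the reactant at its lowest located minimum, by 0.1 kcal/mol, which counts as about the same. Once the low modes are treated after Grimme, going from electronic energy to free energy (low modes after Grimme, 1 atm) at B3LYP-D3(BJ)/def2-SVP in the gas phase moves the barrier, counted from the reactant at its lowest located minimum, by 0.6 kcal/mol, which counts as about the same. At the molar standard state the harmonic treatment yields a barrier in free energy (harmonic, 1 M) above the reactant at its lowest located minimum at ωB97M-V/def2-TZVP//B3LYP-D3(BJ)/def2-SVP in the gas phase that comes to 38.5 kcal/mol.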